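`Fc1ccccc1/[N:7]=[CH:6]/[O:8][c:3]1ccccc1>>Fc1ccccc1[N:7]([CH:6]=[O:8])[c:3]1ccccc1`

`FC(F)(F)/[N:7]=[CH:6]/[O:8][c:3]1ccccc1>>FC(F)(F)[N:7]([CH:6]=[O:8])[c:3]1ccccc1`

Taken from left to right as drawn, the one reaction is a Chapman rearrangement and so is the other.

Same in both reactions: a phenyl ring attached through C3 to O8, then C6, which carries one hydrogen, then N7. Each reaction has one molecule on the left-hand side and one on the right-hand side. On the left-hand side the chain runs C3, O8, C6, N7, with O8 singly bonded to C6 and N7 doubly bonded to C6. On the right-hand side N7 is the branch point: it is bonded to C3, to C6 and to the varied group, and C6 and O8 now make a formyl group. C3-N7 forms, and C3-O8 breaks. C6-N7 drops to a single bond. O8-C6 rises to a double bond. The phenyl ring has therefore changed its partner from O8 to N7.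

The one changed group is the substituent on N7. In the 2-fluorophenyl member it is a phenyl ring bonded to N7 through a ring carbon, with fluorine on the neighbouring ring carbon. In the trifluoromethyl member it is a single carbon bonded to N7 and bearing three fluorines. On both sides of each reaction this group sits directly on N7, one of the atoms whose bonds change.

The reaction energies compared come from the single level B3LYP-D3(BJ)/def2-SVP, for the gas phase; one definition serves both members: right-hand side less left-hand side, taken between the reactant and the product, each at its lowest located minimum; reactants and products keep the structures optimised at B3LYP-D3(BJ)/def2-SVP, where their harmonic frequencies are computed as well; lower means further towards the negative; at 1.0 kcal/mol or less apart, two reaction energies are too close to call; in the zero-point-corrected energy each molecule's electronic energy is raised by the zero-point energy of its harmonic vibrations.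

In electronic energy the reaction energy of the 2-fluorophenyl member is -17.3 kcal/mol and that of the trifluoromethyl member -13.4 kcal/mol, so that the 2-fluorophenyl member lies 3.9 kcal/mol lower.

In the zero-point-corrected energy the 2-fluorophenyl member shows a reaction energy of -16.9 kcal/mol, the trifluoromethyl member one of -13.4 kcal/mol; the 2-fluorophenyl member's reaction energy is the lower of the two, by 3.5 kcal/mol.

The trifluoromethyl member's reaction energy less the 2-fluorophenyl member's equals the energy of an exchange on paper, in which the trifluoromethyl member's reaction runs forwards and the 2-fluorophenyl member's backwards.

Between electronic energy and the zero-point-corrected energy the shifts in reaction energy are +0.4 kcal/mol for the 2-fluorophenyl member, 0.0 kcal/mol for the trifluoromethyl member: the difference goes from +3.9 kcal/mol to +3.5 kcal/mol, a change of 0.4 kcal/mol.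

From 132 reactions of this class 178 pairs were formed and counted: signs aside, the median is 0.6 kcal/mol for a reaction energy's shift and 0.1 kcal/mol for a difference's change, and 0.2 kcal/mol bounds the change in eight pairs out of ten; of 67 pairs with a lower member in electronic energy, that member is still the lower in the zero-point-corrected energy in 63, the other one in none, and the call is too close in 4; that count includes this pair.

If the pair is a new one of this class, carry the difference in electronic energy over unchanged; eight times out of ten the difference in the zero-point-corrected energy lies within 0.2 kcal/mol of that; the lower member stays the lower in 63 of 67 pairs that can be ranked; one reaction energy alone shifts by 0.6 kcal/mol in the median, at least double the 0.1 kcal/mol of a difference; the accuracy of the harmonic treatment is not what these counts test.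

This pair's own difference changes by 0.4 kcal/mol between the two settings, outside the rule's 0.2 kcal/mol; the 2-fluorophenyl member stays the lower member, in electronic energy and in the zero-point-corrected energy.

How often such an estimate holds was counted on some computed cases of the class; for further cases it may hold less often.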